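What stands on the reacting atoms, before anything is claimed about them? The reaction as drawn is `Fc1ccc([C:2]#[N+:8][CH2-:3])cc1.COC(=O)C[C:6]#[CH:1]>>COC(=O)C[C:6]1=[CH:1][CH2:3][N:8]=[C:2]1c1ccc(F)cc1`. In the first reactant, C2 carries a para-fluorophenyl ring and is triply bonded to N8, which bears the formal positive charge. On the other side of N8 sits C3, a methylene end with the formal negative charge. In the second reactant, C1 is the terminal alkyne carbon and carries a hydrogen, while C6 carries a methylene group that links it to the ester group. As drawn, from left to right, this step is a 1,3-dipolar cycloaddition of a nitrile ylide to an alkyne.

What has to change, going by the drawing alone? C2-C6 forms and C3-C1 forms, so a five-membered ring closes. C6-C1 is a triple bond on the left and a double bond in the ring on the right, and so is C2-N8. The ring keeps the para-fluorophenyl ring on C2, and the ester-bearing chain on C6.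

That much is drawn, and the rest is open. How high is the barrier? How far apart do the two sides lie? How much of each answer belongs to the level of theory? The saddle point and the minima on both sides were optimised at B3LYP-D3(BJ)/def2-SVP, and each further level here is a single point on those geometries.

The setting, unless another is named: electronic energy, B3LYP-D3(BJ)/def2-SVP, the gas phase, with a barrier measured from the separated molecules. The step has a barrier that comes to 2.3 kcal/mol in electronic energy above the separated molecules at B3LYP-D3(BJ)/def2-SVP in the gas phase. Between its two sides the calculation places a reaction energy of -94.0 kcal/mol in electronic energy between the separate, relaxed molecules of the two sides at B3LYP-D3(BJ)/def2-SVP in the gas phase.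

Can a sceptic trust those two figures with this basis set? The obvious test keeps the functional and changes the basis set alone. On those geometries the calculation yields a barrier that comes to 4.9 kcal/mol in electronic energy above the separated molecules at B3LYP-D3(BJ)/def2-TZVP//B3LYP-D3(BJ)/def2-SVP in the gas phase. With B3LYP-D3(BJ)/def2-SVP as the reference, B3LYP-D3(BJ)/def2-TZVP//B3LYP-D3(BJ)/def2-SVP gives a barrier, counted from the separated molecules, that is 2.6 kcal/mol higher, in electronic energy in the gas phase. For the two sides it yields a reaction energy of -88.0 kcal/mol in electronic energy between the separate, relaxed molecules of the two sides at B3LYP-D3(BJ)/def2-TZVP//B3LYP-D3(BJ)/def2-SVP in the gas phase.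

What happens if the basis set stays and the functional is exchanged? Here the calculation arrives at a barrier that comes to 7.5 kcal/mol in electronic energy above the separated molecules at ωB97X-D/def2-TZVP//B3LYP-D3(BJ)/def2-SVP in the gas phase. With B3LYP-D3(BJ)/def2-SVP as the reference, ωB97X-D/def2-TZVP//B3LYP-D3(BJ)/def2-SVP gives a barrier, counted from the separated molecules, that is 5.2 kcal/mol higher, in electronic energy in the gas phase. The two sides stand at a reaction energy of -96.0 kcal/mol in electronic energy between the separate, relaxed molecules of the two sides at ωB97X-D/def2-TZVP//B3LYP-D3(BJ)/def2-SVP in the gas phase.

One more test remains, with both functional and basis set exchanged: what comes out then? On the same geometries the calculation returns a barrier that comes to 5.0 kcal/mol in electronic energy above the separated molecules at M06-2X/6-311+G(d,p)//B3LYP-D3(BJ)/def2-SVP in the gas phase. With B3LYP-D3(BJ)/def2-SVP as the reference, M06-2X/6-311+G(d,p)//B3LYP-D3(BJ)/def2-SVP gives a barrier, counted from the separated molecules, that is 2.7 kcal/mol higher, in electronic energy in the gas phase. The two sides of the step then stand at a reaction energy of -93.9 kcal/mol in electronic energy between the separate, relaxed molecules of the two sides at M06-2X/6-311+G(d,p)//B3LYP-D3(BJ)/def2-SVP in the gas phase.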